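In the reaction `C[c:8]1[n:3][n:11][cH:5][n:4][n:9]1.C[C:1](C1CC1)=[CH2:10]>>C[C@:8]12[N:3]=[N:11][C@H:5]([N:4]=[N:9]1)[CH2:10][C@:1]2(C)C1CC1`, a methyl group sits on C8 of the azine and a hydrogen on C5, while on the alkene a methyl group and a cyclopropyl group share C1, and C10 is a methylene end. As drawn, from left to right, this step is a Diels-Alder reaction of an azine with an alkene.

What is each molecule? The azine is a six-membered ring of four nitrogens and two carbons. Its nitrogens stand in adjacent pairs, N3 beside N11 and N4 beside N9. C8 and C5 stand opposite each other in the ring: N3 and N9 flank C8, and N11 and N4 flank C5. The alkene has one carbon-carbon double bond, C1-C10, and both of its substituents stand on C1.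

Which bonds form? Two bonds form, C8-C1 and C5-C10. The substituted alkene carbon thus joins the ring carbon with the methyl group, and the methylene end joins the ring carbon with the hydrogen.

What becomes of the bonds already present? C8-N9, C8-N3, N4-C5 and N11-C5 each drop to a single bond. N9-N4 and N3-N11 each rise to a double bond. C1-C10 drops to a single bond. The cyclopropyl ring appears unchanged in the product.

What is new in the product? It is a bicycle with C8 and C5 as bridgeheads, linked by three bridges of two atoms each: N3 and N11, N9 and N4, C1 and C10. C8 now bears four substituents, its methyl group among them, and C1 has become a quaternary carbon beside it.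

Both barriers are electronic energies in the gas phase, counted from the separated molecules, on geometries from B3LYP-D3(BJ)/def2-SVP. This step's barrier reads 10.1 kcal/mol at B3LYP-D3(BJ)/def2-SVP and 15.0 kcal/mol at ωB97M-V/def2-TZVP, a move by +4.9 kcal/mol. Of its class 221 steps are computed alike: for them that move has a median of +4.2 kcal/mol, and eight of ten lie between +3.2 kcal/mol and +6.0 kcal/mol: this step lies inside that span. In eight of ten or more of these steps the class's median, added to the barrier at B3LYP-D3(BJ)/def2-SVP, gave the barrier at ωB97M-V/def2-TZVP to within 1.8 kcal/mol: on a next step of the class computed alike allow for that much. Held against this step: the sum, 14.3 kcal/mol, lies 0.7 kcal/mol from the barrier at ωB97M-V/def2-TZVP, 15.0 kcal/mol: inside the allowance.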